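A forecaster looking at this step could see the structures, the bonds that change, the level, the medium and the question asked. Every number of the calculation lay outside its view. The step as drawn runs `Fc1c(F)c(F)c(/[N:2]=[CH:4]/[C:7](C(F)(F)F)=[N+:6]=[N-:5])c(F)c1F>>Fc1c(F)c(F)c(-[n:2]2[n:5][n:6][c:7](C(F)(F)F)[cH:4]2)c(F)c1F`. The step drawn here, read from left to right, is a ring closure of an alpha-diazoimine to a 1,2,3-triazole.

In the reactant N2 is the imine nitrogen, which bears the pentafluorophenyl ring and is double-bonded to C4. C4 is joined to C7, and C7 carries the trifluoromethyl group and the diazo unit that ends in N5. The product carries a five-membered ring. N2-N5 forms and closes it, with C4, C7 and N6 as the other ring atoms.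

The forecaster reasoned that N2 would use its lone pair to attack N5. The forecaster expected a strongly downhill step, and it reasoned that the transition state should then lean to the reactant side. It argued that bending the diazo group and planarising the chain would keep the saddle point from being very early, and it concluded that the transition state would be central. The forecaster thought that the pentafluorophenyl group would weaken N2 as a nucleophile and raise the barrier. It reasoned that the trifluoromethyl group should partly compensate by encouraging the diazo unit to bend. It concluded that the barrier would sit somewhat above that of unsubstituted diazo imines. The forecaster assumed that N2 and N5 would close at a separation well short of van der Waals contact. It expected that separation to stay well above the final single bond and to go with a central saddle point.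

For the energies, the level is ωB97M-V/def2-TZVP//B3LYP-D3(BJ)/def2-SVP in the gas phase, the energies are given in enthalpy and a barrier is counted from the reactant at its lowest located minimum, unless something else is named. The overall balance of the closure is a reaction energy of -18.3 kcal/mol between the reactant and the product, each at its lowest located minimum, in enthalpy at ωB97M-V/def2-TZVP//B3LYP-D3(BJ)/def2-SVP in the gas phase. To reach the saddle point, the molecule has to pass a barrier that comes to 7.6 kcal/mol above the reactant at its lowest located minimum, in enthalpy at ωB97M-V/def2-TZVP//B3LYP-D3(BJ)/def2-SVP in the gas phase. The blind forecast of 17.0 kcal/mol for the barrier in enthalpy above the reactant at its lowest located minimum at ωB97M-V/def2-TZVP//B3LYP-D3(BJ)/def2-SVP in the gas phase lies 9.4 kcal/mol over the calculated value.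

The optimised saddle point has a single imaginary frequency of 138i cm-1. The ring of the product has N2-N5 measuring 1.36 Å at the product end of the path, and the saddle point has N2-N5 measuring 2.27 Å at the transition state. The forecast of 2.00 Å for N2-N5 is 0.27 Å shorter than the calculated value.

For the question of progress along the path, by bond order is meant the Wiberg bond order in the IAO basis, by charge the IAO charge, at B3LYP-D3(BJ)/def2-SVP. The saddle point carries N2-N5 with a bond order of 0.30 at the transition state. N2-N5 has covered 21% of the way to its product bond order. Along the chain, the same structure has N2-C4 with a bond order of 1.63, C4-C7 with a bond order of 1.22 and N6-N5 with a bond order of 2.27. The blind forecast that the transition state would be central does not hold: the saddle point is early.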